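Bonds to make and break in `CCC(=O)/[C:3]([CH3:4])=[CH:9]/[C:6](C)=[O:5]>>CCC(=O)[C:3](=[CH2:4])/[CH:9]=[C:6](/C)[OH:5]`: H4-O5 forms and H4-C4 breaks. The drawing also asks for changes along the chain between those two ends. Walking from the methyl carbon toward the oxygen, C4-C3 rises to a double bond and C3-C9 drops to a single bond. Then C9-C6 rises to a double bond and C6-O5 drops to a single bond. So H4 travels from C4 to O5, across the chain C3, C9, C6. The ethyl carbonyl group on C3 looks the same on both sides of the arrow.

The step drawn here, read from left to right, is a [1,5] sigmatropic shift of hydrogen from a methyl group, cis to the carbonyl group, to the oxygen of an enone or enal, giving a dienol.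

What do I write down as "the barrier" of this saddle point? How high is it, and counted from where? How far does the number move when only the level of theory changes on the same geometries? And where does the step end, relative to where it started?

Convention for these notes: what follows is electronic energy at ωB97M-V/def2-TZVP on geometries from B3LYP-D3(BJ)/def2-SVP in the gas phase, with each barrier counted from the reactant at its lowest located minimum, wherever nothing else is named.

On that footing, the transfer of H4 from C4 to O5 comes with a 30.7 kcal/mol barrier above the reactant at its lowest located minimum, in electronic energy at ωB97M-V/def2-TZVP//B3LYP-D3(BJ)/def2-SVP in the gas phase. That is one number for one saddle point, and its description has to stay attached whenever I copy it.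

Now the level gets swapped while the structures stay put. One set of structures, the saddle point and the minima on both sides as optimised at B3LYP-D3(BJ)/def2-SVP, gives a barrier in electronic energy above the reactant at its lowest located minimum in the gas phase of 28.0 kcal/mol at B3LYP-D3(BJ)/def2-SVP, 30.0 kcal/mol at M06-2X/def2-TZVP, 30.3 kcal/mol at ωB97X-D/def2-SVP, 30.9 kcal/mol at ωB97X-D/def2-TZVP and 30.7 kcal/mol at ωB97M-V/def2-TZVP.

Each shift is worth keeping against the level that produced the geometries. For the first comparison, going from B3LYP-D3(BJ)/def2-SVP to M06-2X/def2-TZVP//B3LYP-D3(BJ)/def2-SVP, in electronic energy in the gas phase, raises the barrier, counted from the reactant at its lowest located minimum, by 2.0 kcal/mol. Next, going from B3LYP-D3(BJ)/def2-SVP to ωB97X-D/def2-SVP//B3LYP-D3(BJ)/def2-SVP, in electronic energy in the gas phase, raises the barrier, counted from the reactant at its lowest located minimum, by 2.3 kcal/mol. Third, going from B3LYP-D3(BJ)/def2-SVP to ωB97X-D/def2-TZVP//B3LYP-D3(BJ)/def2-SVP, in electronic energy in the gas phase, raises the barrier, counted from the reactant at its lowest located minimum, by 2.9 kcal/mol. I leave the choice among levels open.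

That leaves the far end of the path, the dienol with H4-O5 in place.

The step has a 9.0 kcal/mol reaction energy between the minima at the two ends of the path, in electronic energy at ωB97M-V/def2-TZVP//B3LYP-D3(BJ)/def2-SVP in the gas phase.

The path also carries a 10.0 kcal/mol reaction energy between the minima at the two ends of the path, in electronic energy at B3LYP-D3(BJ)/def2-SVP in the gas phase.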